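`[cH:1]1[cH:9][n:6][n:3][cH:8][n:7]1.CC(=O)[C:2](C)=[CH2:11]>>CC(=O)[C@:2]1(C)[C@@H:8]2[N:3]=[N:6][C@@H:9]([CH:1]=[N:7]2)[CH2:11]1`

`[cH:1]1[cH:9][n:6][n:3][cH:8][n:7]1.C[C:2](CO)=[CH2:11]>>C[C@@:2]1(CO)[C@@H:8]2[N:3]=[N:6][C@@H:9]([CH:1]=[N:7]2)[CH2:11]1`

Each of the two reactions drawn here, read from left to right, is a Diels-Alder reaction of an azine with an alkene or allene.

One group separates the two structures: the acetyl member has an acetyl group on C2 of the alkene, and the hydroxymethyl member has a hydroxymethyl group on that same carbon. The rest of the drawing is shared. The azine is a triazine, a six-membered ring of three carbons and three nitrogens. Going round it, the atoms run C1, C9, N6, N3, C8, N7. The alkene has the double bond C11-C2, with a bare methylene end at C11, and C2 also carries a methyl group. In both members two bonds form, C9-C11 and C8-C2, and no bond breaks outright. C11-C2 drops to a single bond. In the old ring, C9-N6, N3-C8, C1-C9 and C8-N7 each drop to a single bond, N6-N3 rises to a double bond, and so does C1-N7. The group that varies sits directly on a reacting atom: C2 gains the new bond to C8. Each product is bicyclic, with C8 and C9 as bridgeheads joined by three bridges of two atoms each: N3 and N6, C1 and N7, C2 and C11. C2 ends up as a ring carbon holding the methyl group and the acetyl or hydroxymethyl group.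

Every barrier below is computed at B3LYP-D3(BJ)/def2-SVP in the gas phase; at 1.0 kcal/mol or less a gap counts as too close to call; the geometries come from B3LYP-D3(BJ)/def2-SVP for both kinds of energy, the harmonic frequencies from the same level; the two barriers have the same kind of zero: the separated molecules; a free energy here means 298.15 K and an ideal gas at 1 atm for every molecule; two freely moving molecules have become one body at the saddle point, which trades translation and rotation for vibration, and the free energy counts this trade where the electronic energy does not.

In electronic energy, the acetyl member has a barrier of 15.3 kcal/mol and the hydroxymethyl member one of 11.8 kcal/mol; the gap is 3.5 kcal/mol, and the lower barrier is the hydroxymethyl member's.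

In free energy one finds a barrier of 30.6 kcal/mol for the acetyl member and of 27.9 kcal/mol for the hydroxymethyl member; between the two lies a gap of 2.7 kcal/mol, the hydroxymethyl member being the lower.

The barriers move by +15.3 kcal/mol for the acetyl member and by +16.1 kcal/mol for the hydroxymethyl member between electronic energy and free energy: the gap (the hydroxymethyl member's barrier less the acetyl member's) goes from -3.5 kcal/mol to -2.7 kcal/mol and so moves by 0.8 kcal/mol.

Over 319 counted pairs, made of 277 reactions of this class, a gap moves by 0.6 kcal/mol in the median where a barrier moves by 15.9 kcal/mol (sizes alone), and by 1.1 kcal/mol or less in eight pairs of ten; 193 of the pairs have a gap that is called in electronic energy: in free energy the order is kept in 157 of these, turned round in none and too close to call in 36; the class's count takes in this pair too.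

Should a further pair of this class come up, take the gap in electronic energy as the estimate of the gap in free energy, usually to within 1.1 kcal/mol; a barrier by itself moves by 15.9 kcal/mol in the median, at least twice as far as a gap (0.6 kcal/mol); what is counted is what the change of the kind of energy does to a pair's gap, not the error of the harmonic treatment.

The gap of this pair moves by 0.8 kcal/mol, which lies within the 1.1 kcal/mol that covers eight cases of ten; and the order stands: the lower barrier is the hydroxymethyl member's in electronic energy and in free energy.

How often such an estimate holds was counted on some computed cases of the class; for further cases it may hold less often.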